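What happens at the reacting atoms of the step `C[CH:1]=[CH2:6].N=[C:3]=[NH:8]>>[H]/N=[C:3]1/[NH:8][CH:1](C)[CH2:6]1`, and what barrier does it face? Propene, `[CH2:6]=[CH:1]C`, carries a methyl group and one hydrogen on C1 and two hydrogens on its terminal carbon C6. Carbodiimide, `N=[C:3]=[NH:8]`, has C3 as its central carbon, with double bonds to N8 and to a second nitrogen, and each nitrogen bears one hydrogen. What changes in this step is this: a carbon-carbon bond forms, a carbon-nitrogen bond forms, a carbon-carbon double bond becomes a single bond and a carbon-nitrogen double bond becomes a single bond; the class of this step holds steps that start from two molecules, taken from a public data set and computed anew, that share one pattern of such changes with it. For the class it counts which bonds change and which of them share an atom, nothing else in the molecules; no member has more than 10 non-hydrogen atoms. C6-C3 forms between the methylene end of propene and the central carbon of carbodiimide. C1-N8 forms between the methyl-bearing carbon and the nitrogen N8. C1-C6, the double bond of propene, drops to a single bond. N8-C3, one of the two double bonds of carbodiimide, drops to a single bond. The reacting atoms at the saddle point make a ring of four atoms: C1, C6, C3 and N8. The product `[H]/N=[C:3]1\[CH2:6][CH:1](C)[NH:8]1` holds a new four-membered ring of three carbons and one nitrogen: C1 now bears N8 beside its methyl group and hydrogen, C6 is a methylene group bonded to C3, and C3 bears an outer double bond to the second nitrogen. The two barriers told here count from the separated molecules; in this class two molecules meet at the saddle point; all at B3LYP-D3(BJ)/def2-SVP, geometries and harmonic frequencies too, as ideal gases at 298.15 K and 1 atm each. To reach a free energy of activation the electronic barrier is corrected for zero-point energy, for thermal enthalpy and, through minus the temperature times its change, for entropy. +12.9 kcal/mol: that is the correction of this step, whose barrier is 38.0 kcal/mol in electronic energy and 50.9 kcal/mol in free energy. At the saddle point the two partners travel and tumble as one body; the free motion that is lost shows in the entropy term, +11.9 kcal/mol by itself. Over 82 counted steps of the class: a median correction of +13.4 kcal/mol, +12.1 kcal/mol to +14.4 kcal/mol for four in five; this step's correction lies inside that range. To estimate a further step of this class, add 13.4 kcal/mol to its electronic barrier and expect to be within 1.3 kcal/mol, as for at least four in five counted steps. Tried on this step: 38.0 kcal/mol and 13.4 kcal/mol add up to 51.4 kcal/mol; the calculation gives 50.9 kcal/mol: 0.5 kcal/mol off, inside the margin.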